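Read as drawn, `C/[CH:4]=[CH:5]/[CH2:9][O:3]/[CH:6]=[CH:1]/C1CC1` is an allyl vinyl ether with a cyclopropyl group on C1, the end of the vinyl part, and a methyl group on C4, the end of the allyl part. O3 links C6 of the vinyl part to C9 of the allyl part. The partner `C[Si](C)(C)O/[CH:1]=[CH:6]/[O:3][CH2:9]/[CH:5]=[CH:4]/C` carries a trimethylsiloxy group on C1 and differs in that group and in nothing else. The Claisen rearrangement of the first is drawn as `C/[CH:4]=[CH:5]/[CH2:9][O:3]/[CH:6]=[CH:1]/C1CC1>>C[C@H:4]([CH:5]=[CH2:9])[C@@H:1](C1CC1)[CH:6]=[O:3]`. C1-C4 forms and O3-C9 breaks. In the same step C6-O3 rises to a double bond, C9-C5 rises to a double bond, C1-C6 drops to a single bond and C5-C4 drops to a single bond. The varied group therefore sits directly on an atom that gains a bond.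

The forecaster reasoned that C1 would take on partial negative character at the transition state. It expected the siloxy oxygen to push electron density onto that carbon and make the transition state less comfortable. The conjugation of the siloxy group with the double bond should also be partly given up on the way up. The cyclopropyl group should act as a weaker donor and should concentrate no such charge on C1. The forecaster concluded that the cyclopropyl member would have the lower barrier and that the gap would be clear.

Energies are given in electronic energy at ωB97M-V/def2-TZVP//B3LYP-D3(BJ)/def2-SVP in the gas phase and a barrier is counted from the reactant at its lowest located minimum, unless something else is named. Each member's transition state is a boat; the chair paths are not compared here. On the ordering of the pair, the blind forecast that the cyclopropyl member would have the lower barrier does not hold: the barrier in electronic energy above the reactant at its lowest located minimum at ωB97M-V/def2-TZVP//B3LYP-D3(BJ)/def2-SVP in the gas phase for the cyclopropyl member, 35.6 kcal/mol, is higher than that for the trimethylsiloxy member, 33.2 kcal/mol. The blind forecast of 2.0 kcal/mol for the gap by which the cyclopropyl member would lie below the other, both barriers taken in electronic energy above the reactant at its lowest located minimum at ωB97M-V/def2-TZVP//B3LYP-D3(BJ)/def2-SVP in the gas phase, came out 4.4 kcal/mol too large. Set side by side, the barrier in electronic energy above the reactant at its lowest located minimum at ωB97M-V/def2-TZVP//B3LYP-D3(BJ)/def2-SVP in the gas phase of the trimethylsiloxy member lies 2.4 kcal/mol below that of the cyclopropyl member.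

The transition states come next. Bond orders are Wiberg bond orders in the IAO basis, at B3LYP-D3(BJ)/def2-SVP. The varied group stands on C1. The bond at that atom is C1-C4, and its partner in the drawn change is O3-C9. Across the pair, the two members are about the same in the C1-C4 distance, the O3-C9 distance and the mean share of their change in bond order that the two forming and breaking bonds have made, all at the transition state. Taking each member on its own, O3-C9 is further along than C1-C4 at the transition state of the cyclopropyl member, and at the transition state of the trimethylsiloxy member, O3-C9 is further along than C1-C4. The next question is how evenly the two bonds change: the synchronicity at the transition state of the cyclopropyl member, 0.58, is larger than that at the transition state of the trimethylsiloxy member, 0.52. Along the path, the transition state is central in both members.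

Where the step ends, the reaction energy in electronic energy between the reactant and the product, each at its lowest located minimum at ωB97M-V/def2-TZVP//B3LYP-D3(BJ)/def2-SVP in the gas phase for the trimethylsiloxy member, -18.3 kcal/mol, is lower than that for the cyclopropyl member, -15.7 kcal/mol. For the level used to obtain the geometries, the barrier in electronic energy above the reactant at its lowest located minimum at B3LYP-D3(BJ)/def2-SVP in the gas phase for the trimethylsiloxy member, 23.9 kcal/mol, is lower than that for the cyclopropyl member, 28.6 kcal/mol.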